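Start with what sits on the reacting atoms of `CC(=O)[N-:5][N+:7](C)=[CH2:6]`. N5 carries the acetyl group and a formal negative charge. N7, bonded to it, carries a methyl group and a formal positive charge. C6 is a methylene end, double-bonded to N7. So you have a chain of three atoms, N5, N7 and C6, with a substituent on each nitrogen and two hydrogens on the carbon. And the partner, `C[C:3]#[CH:1]`? It is a terminal alkyne: C1 bears one hydrogen, C3 bears a methyl group, and a triple bond joins them.

What can these two do with each other? The chain has two ends, N5 and C6, and the alkyne has two carbons, C1 and C3, so each end has a carbon to reach. Written out, the step is `CC(=O)[N-:5][N+:7](C)=[CH2:6].C[C:3]#[CH:1]>>CC(=O)[N:5]1[N:7](C)[CH2:6][CH:1]=[C:3]1C`. Which end goes to which carbon? Trace the labels across the arrow. C6-C1 forms, joining the methylene end to the carbon with the hydrogen. N5-C3 forms, joining the acetyl-bearing nitrogen to the carbon with the methyl group. That makes two new bonds, and they close a ring of five atoms in the product: N5, N7, C6, C1 and C3.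

What happens to the old multiple bonds? C6-N7 drops to a single bond, and the formal charges on N5 and N7 are gone. C1-C3 drops to a double bond, the one double bond of the ring. So the product has C3 with its methyl group beside the acetyl-bearing N5, and C6 as a ring methylene beside the methyl-bearing N7.

What does it cost to reach the saddle point between the two partners and this ring? Each number in a solvent rests on single points at the gas-phase geometries, in electronic energy at B3LYP-D3(BJ)/def2-SVP, and is set against the gas phase; the barrier is counted from the complex of the two partners; up to 0.5 kcal/mol counts as about the same. For this step the calculation finds a barrier of 11.2 kcal/mol in the gas phase. Acetonitrile raises the barrier by 0.6 kcal/mol in the conductor-like model and raises it by 0.6 kcal/mol in SMD. N5 keeps its acetyl group and N7 its methyl group through the step. Toluene raises the barrier by 0.4 kcal/mol in the conductor-like model and raises it by 0.3 kcal/mol in SMD: both count as about the same as in the gas phase. Between the two solvents in the conductor-like model the barrier differs by 0.2 kcal/mol, which counts as about the same. C3 keeps its methyl group and C1 its hydrogen through the step. By charge is meant the IAO charge. The labelled atoms are C1 and C3 of the alkyne and N5, C6 and N7 of the other partner: C6-C1 and N5-C3 form at them, C6-N7 drops to a single bond and C1-C3 drops to a double bond. The labelled atoms bear 0.16 e less charge, whatever its sign, at the transition state than at the reactant end of the path. In every 100 steps computed alike whose labelled atoms bear over 0.10 e less charge, signs aside, at the transition state, acetonitrile in the conductor-like model lowers the barrier in 31, raises it in 31 and leaves it about the same in 38: this step belongs to the 31 with the higher barrier; in SMD acetonitrile raises this step's barrier.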